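Start with the drawing: `N#C[C:2]1(C#N)[CH2:5][N:8]1c1c(F)c(F)c(F)c(F)c1F>>N#C[C-:2](C#N)[N+:8](c1c(F)c(F)c(F)c(F)c1F)=[CH2:5]`. The left side is a three-membered ring holding one nitrogen. C2 carries two cyano groups, C5 is a methylene carbon, and N8 carries a pentafluorophenyl group. Going to the right, C2-C5 breaks and N8-C5 rises to a double bond, which leaves a formal negative charge on C2 and a formal positive charge on N8.

The step drawn here, read from left to right, is a ring opening of an aziridine to an azomethine ylide.

The forecaster reasoned that the two cyano groups would hold the negative charge landing on C2. It expected the pentafluorophenyl group to give N8 poor support for its positive charge. It thought that opening the three-membered ring would repay a good part of the cost of breaking a carbon-carbon bond. The forecaster concluded that these effects should set the barrier, and that the open form should lie above the closed ring.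

Now for numbers: the level is ωB97M-V/def2-TZVP//B3LYP-D3(BJ)/def2-SVP in the gas phase and the energies are given in electronic energy, unless something else is named; a barrier is counted from the reactant at its lowest located minimum. The calculation gives a barrier of 38.5 kcal/mol in electronic energy above the reactant at its lowest located minimum at ωB97M-V/def2-TZVP//B3LYP-D3(BJ)/def2-SVP in the gas phase. The blind forecast of 28.0 kcal/mol for the barrier in electronic energy above the reactant at its lowest located minimum at ωB97M-V/def2-TZVP//B3LYP-D3(BJ)/def2-SVP in the gas phase came out 10.5 kcal/mol too low.

The same saddle point can be quoted in other kinds of energy. The first correction leaves a barrier of 36.8 kcal/mol in electronic energy with zero-point energy above the reactant at its lowest located minimum at ωB97M-V/def2-TZVP//B3LYP-D3(BJ)/def2-SVP in the gas phase. The enthalpy of activation is the heat content of the saddle point minus that of the reactant at constant pressure, with zero-point and thermal motion included. On that footing the step has a barrier of 37.0 kcal/mol in enthalpy above the reactant at its lowest located minimum at ωB97M-V/def2-TZVP//B3LYP-D3(BJ)/def2-SVP in the gas phase. Next comes a barrier of 36.3 kcal/mol in free energy (harmonic, 1 atm) above the reactant at its lowest located minimum at ωB97M-V/def2-TZVP//B3LYP-D3(BJ)/def2-SVP in the gas phase. Treating the soft vibrations differently gives a barrier of 36.5 kcal/mol in free energy (low modes after Grimme, 1 atm) above the reactant at its lowest located minimum at ωB97M-V/def2-TZVP//B3LYP-D3(BJ)/def2-SVP in the gas phase. With the standard state changed, the two figures are a barrier of 36.3 kcal/mol in free energy (harmonic, 1 M) above the reactant at its lowest located minimum at ωB97M-V/def2-TZVP//B3LYP-D3(BJ)/def2-SVP in the gas phase and a barrier of 36.5 kcal/mol in free energy (low modes after Grimme, 1 M) above the reactant at its lowest located minimum at ωB97M-V/def2-TZVP//B3LYP-D3(BJ)/def2-SVP in the gas phase.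

A chemist choosing a method will want to see what that choice does to the figure. Keeping the structures of the saddle point and of the minima on both sides as B3LYP-D3(BJ)/def2-SVP gave them, the barrier in electronic energy above the reactant at its lowest located minimum in the gas phase is 29.2 kcal/mol at B3LYP-D3(BJ)/def2-SVP, 30.2 kcal/mol at B3LYP/6-31G(d), 38.9 kcal/mol at M06-2X/6-311+G(d,p), 33.2 kcal/mol at PBE0-D3(BJ)/def2-SVP and 38.5 kcal/mol at ωB97M-V/def2-TZVP. Read as shifts, in electronic energy in the gas phase, the change from B3LYP-D3(BJ)/def2-SVP to B3LYP/6-31G(d)//B3LYP-D3(BJ)/def2-SVP raises the barrier, counted from the reactant at its lowest located minimum, by 1.1 kcal/mol. Likewise, in electronic energy in the gas phase, the change from B3LYP-D3(BJ)/def2-SVP to PBE0-D3(BJ)/def2-SVP//B3LYP-D3(BJ)/def2-SVP raises the barrier, counted from the reactant at its lowest located minimum, by 4.0 kcal/mol. For the remaining comparison, in electronic energy in the gas phase, the change from B3LYP-D3(BJ)/def2-SVP to M06-2X/6-311+G(d,p)//B3LYP-D3(BJ)/def2-SVP raises the barrier, counted from the reactant at its lowest located minimum, by 9.7 kcal/mol.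

Last comes the medium, in two pairs of models. Going from the gas phase to a conductor-like polarizable continuum model of acetonitrile at B3LYP-D3(BJ)/def2-SVP, in electronic energy, lowers the barrier, counted from the reactant at its lowest located minimum, by 3.1 kcal/mol, and going from the gas phase to the SMD (solvation model based on density) continuum model of acetonitrile at B3LYP-D3(BJ)/def2-SVP, in electronic energy, lowers the barrier, counted from the reactant at its lowest located minimum, by 2.9 kcal/mol. In the other pair, going from the gas phase to a conductor-like polarizable continuum model of toluene at B3LYP-D3(BJ)/def2-SVP, in electronic energy, lowers the barrier, counted from the reactant at its lowest located minimum, by 1.5 kcal/mol, and going from the gas phase to the SMD (solvation model based on density) continuum model of toluene at B3LYP-D3(BJ)/def2-SVP, in electronic energy, lowers the barrier, counted from the reactant at its lowest located minimum, by 1.6 kcal/mol.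

That leaves the question of where the step leads. The open form comes with a 10.7 kcal/mol reaction energy in electronic energy between the minima at the two ends of the path at ωB97M-V/def2-TZVP//B3LYP-D3(BJ)/def2-SVP in the gas phase. Beside it stands a 2.3 kcal/mol reaction energy in electronic energy between the minima at the two ends of the path at B3LYP-D3(BJ)/def2-SVP in the gas phase. A further count gives a 10.8 kcal/mol reaction energy in electronic energy between the separate, relaxed molecules of the two sides at ωB97M-V/def2-TZVP//B3LYP-D3(BJ)/def2-SVP in the gas phase. The blind forecast of 12.0 kcal/mol for the reaction energy in electronic energy between the separate, relaxed molecules of the two sides at ωB97M-V/def2-TZVP//B3LYP-D3(BJ)/def2-SVP in the gas phase came out 1.2 kcal/mol too high, which counts as a hit.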